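Which bonds have to be made and broken in `CC(C)C[c:8]1nc[cH:9][n:3][n:1]1.OC[C:6]#[CH:5]>>CC(C)C[c:8]1nc[cH:9][cH:5][c:6]1CO.[N:3]#[N:1]`? The step drawn here, read from left to right, is a Diels-Alder reaction of a triazine or pyridazine with an alkyne in which dinitrogen leaves in the same kinetic step. From the saddle point the path followed at this level leads down to the aromatic ring and dinitrogen and passes the bicyclic adduct's geometry without stopping at a minimum. You make two carbon-carbon bonds, C8-C6 and C9-C5, and you break C8-N1 and N3-C9. What are the molecules on the left? One is a triazine, a six-membered ring with three nitrogens. Go round it and you meet C8, an unlabelled nitrogen, an unlabelled carbon, C9, N3 and N1, with N1 and N3 as direct neighbours. Two ring atoms separate C8 from C9 along either path. The other is propargyl alcohol, a three-carbon chain with a triple bond between C5 and C6 and a hydroxyl group on the carbon attached to C6. What sits at the reacting atoms? C8 carries an isobutyl group, C6 carries the hydroxymethyl group, and C9 and C5 each carry a hydrogen. And on the right? One molecule is a pyridine, a six-membered ring with one nitrogen. C5 and C6 stand in it where N3 and N1 stood, so you find the isobutyl group and the hydroxymethyl group on neighbouring ring atoms, C8 and C6. The other molecule is dinitrogen, made up of N1 and N3. One set of geometries, optimised at B3LYP-D3(BJ)/def2-SVP, serves both levels; all energies are electronic energies in the gas phase; each reaction energy is taken between the separate, relaxed molecules of the two sides. For this step the calculation gives a reaction energy of -94.6 kcal/mol at B3LYP/def2-SVP and of -99.0 kcal/mol at B3LYP-D3(BJ)/def2-SVP, a shift of -4.4 kcal/mol. Among the 296 steps counted for this class, the shift has a median of -4.1 kcal/mol, eight of ten from -5.8 kcal/mol to -3.1 kcal/mol; this step is among those counted and lies inside that span. For a further step of this class, take 4.1 kcal/mol off the value at B3LYP/def2-SVP, and the result estimates that step's reaction energy at B3LYP-D3(BJ)/def2-SVP, allowing 1.7 kcal/mol, that span's farthest reach from its median; the margin is on the shift between the two levels alone, not on how accurate either level is. For this step the rule yields -94.6 kcal/mol less 4.1 kcal/mol, that is -98.7 kcal/mol, where B3LYP-D3(BJ)/def2-SVP gives -99.0 kcal/mol; the two values lie 0.3 kcal/mol apart, inside the margin; the rule aside, 4.4 kcal/mol separates the value at B3LYP/def2-SVP from the value at B3LYP-D3(BJ)/def2-SVP.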